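Trust nothing but the drawing to begin with. In `O=C1CC[N+:7](=[CH2:9])[N-:3]1` N3 carries the formal negative charge and is bonded to the carbonyl carbon of a ring; its other neighbour is N7, which carries the formal positive charge. N7 also holds C9, a methylene end, by a double bond. In `CO[C:5](C)=[CH2:6]` C5 bears a methoxy group and a methyl group, and a double bond joins it to C6, a methylene end too. The whole step is drawn as `O=C1CC[N+:7](=[CH2:9])[N-:3]1.CO[C:5](C)=[CH2:6]>>CO[C@@:5]1(C)[N:3]2C(=O)CC[N:7]2[CH2:9][CH2:6]1`.

The step drawn here, read from left to right, is a 1,3-dipolar cycloaddition of an azomethine imine to an alkene.

Two bonds form: C9-C6 and N3-C5. C9-N7 drops to a single bond, and so does C6-C5. The product holds two five-membered rings that share a nitrogen-nitrogen bond. The methoxy and methyl groups both stay on C5, now a ring carbon bonded to N3. The calculation follows the exo transition state, with the methyl group as the reference group.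

Every claim from here on needs a stated basis. The setting, unless another is named: electronic energy, B3LYP-D3(BJ)/def2-SVP, the gas phase, with a barrier measured from the complex of the two partners. For the progress of a bond, by bond order is meant the Wiberg bond order in the IAO basis.

Take C9-C6 and N3-C5 as the two distances to watch. 26% of the way along the stretch of the path in which the bonds change, the electronic energy at B3LYP-D3(BJ)/def2-SVP in the gas phase lies 11.4 kcal/mol above the complex of the two partners; C9-C6 measures 2.19 Å (bond order 0.33), N3-C5 measures 2.58 Å (0.12).

Where, then, is the transition state? The transition state is reached at 32% of the stretch of the path in which the bonds change. And how high does it stand? The calculation gives a barrier of 12.0 kcal/mol at B3LYP-D3(BJ)/def2-SVP in the gas phase, in electronic energy, above the complex of the two partners. Beside it stands a barrier of 16.4 kcal/mol at ωB97M-V/def2-TZVP//B3LYP-D3(BJ)/def2-SVP in the gas phase, in electronic energy, above the complex of the two partners.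

Early or late, and by what measure? Early or late is judged here by the bond orders: on average the two forming bonds have come 31% of their way at the transition state (early under 40%, late over 60%), which makes it early; the place on the way, in per cent of the stretch, is a second measure. Which of C9-C6 and N3-C5 has come further at that saddle point? At the transition state, C9-C6 is further along than N3-C5.

And do the two bonds change together or one after the other? Along the path C9-C6 changes before N3-C5. Where on the stretch does each bond pass the midpoint of its change? C9-C6 has made half of its change by 35% of the stretch of the path in which the bonds change; N3-C5 has made half of its change by 69% of that stretch. The path runs in one stage.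

Now hold N3-C5 to account, with C9-C6 beside it. 73% of the way along the stretch of the path in which the bonds change, the electronic energy at B3LYP-D3(BJ)/def2-SVP in the gas phase lies 4.8 kcal/mol below the complex of the two partners; C9-C6 measures 1.59 Å (bond order 0.94), N3-C5 measures 2.03 Å (0.52).

The path goes on beyond the point at 73% of that stretch: the energy there is still 27.9 kcal/mol above the minimum at the product end of the path. The step has a reaction energy of -32.7 kcal/mol at B3LYP-D3(BJ)/def2-SVP in the gas phase, in electronic energy, between the minima at the two ends of the path.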